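The bond to be made in `CCC[C:6]#[N+:9][N-:7][C:2](c1ccccc1)=[O:1]>>CCC[c:6]1[n:9][n:7][c:2](-c2ccccc2)[o:1]1` is C6-O1, and the drawing marks no bond to be broken. As drawn, from left to right, this step is a ring closure of an N-acyl nitrile imine to a 1,3,4-oxadiazole. On the left stands an open chain. C6 carries the propyl group and is joined by a triple bond to N9, which has a formal positive charge. N9 is bonded to N7, which has a formal negative charge, and N7 is bonded to C2. C2 carries the phenyl ring and is joined by a double bond to O1. The two atoms that have to meet are thus the ends of the chain C6, N9, N7, C2, O1. On the right stands a five-membered ring of two nitrogen atoms, two carbon atoms and one oxygen atom, with the propyl group on one ring carbon and the phenyl ring on the other. Both formal charges are gone from the drawing on the right. C6-N9, N7-C2 and C2-O1 still link the same atoms, yet the drawing treats them differently: a triple, a single and a double bond on the left are ring bonds on the right. The propyl group and the phenyl ring are drawn alike on both sides.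

C6-O1 is the bond to watch along the path. By bond order is meant the Wiberg bond order in the IAO basis. The level is B3LYP-D3(BJ)/def2-SVP in the gas phase and the energies are given in electronic energy, unless something else is named; a barrier is counted from the minimum at the reactant end of the path. Along the path the bonds change in one stage. Near the start of the stretch in which the bonds change, how far apart are C6 and O1, and how high is the energy? 3% into the stretch of the path in which the bonds change, the electronic energy at B3LYP-D3(BJ)/def2-SVP in the gas phase stands at 6.7 kcal/mol above the minimum at the reactant end of the path; C6-O1 is 2.56 Å long (bond order 0.11). Where does the transition state lie? The transition state lies at 27% of the stretch of the path in which the bonds change. How high is it? The calculation finds a 7.7 kcal/mol barrier in electronic energy above the minimum at the reactant end of the path at B3LYP-D3(BJ)/def2-SVP in the gas phase. Beside it stands a 5.7 kcal/mol barrier in electronic energy above the minimum at the reactant end of the path at ωB97M-V/def2-TZVP//B3LYP-D3(BJ)/def2-SVP in the gas phase. How far has the bond change come there? Judged by how far the bond change has come at the transition state, 16% (under 40% early, over 60% late), the transition state is early; the per cent of the stretch says where it lies on the way, which is another measure. Which length and bond order has C6-O1 reached by the middle of the stretch, and at what energy? 51% into the stretch of the path in which the bonds change, the electronic energy at B3LYP-D3(BJ)/def2-SVP in the gas phase stands at 5.4 kcal/mol above the minimum at the reactant end of the path; C6-O1 is 2.04 Å long (bond order 0.42). The point at 51% of that stretch is not the path's end: its energy stands 35.0 kcal/mol above the minimum at the product end of the path. The step as a whole carries a reaction energy in electronic energy between the minima at the two ends of the path at B3LYP-D3(BJ)/def2-SVP in the gas phase that comes to -29.6 kcal/mol. This step's reaction energy is better taken from ωB97M-V/def2-TZVP, which on the same geometries gives -38.1 kcal/mol.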